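A chlorine sits on one end of the diene, and an ortho-chlorophenyl ring sits on the aldehyde carbon: `Cl/[CH:6]=[CH:2]/[CH:9]=[CH2:5].Clc1ccccc1[CH:4]=[O:8]>>Clc1ccccc1[C@H:4]1[CH2:5][CH:9]=[CH:2][C@H:6](Cl)[O:8]1`. C6 carries the chlorine and is double-bonded to C2. C5 is the methylene end at the far side of the diene. C4 is the aldehyde carbon bearing the ring, and O8 is its oxygen.

The step drawn here, read from left to right, is a hetero-Diels-Alder reaction of a diene with a heterodienophile.

C5-C4 and C6-O8 form. C4-O8, C5-C9 and C2-C6 each drop to a single bond, and C9-C2 rises to a double bond. The product is a six-membered ring with the chlorine on a carbon next to the ring oxygen.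

The forecaster reasoned that the electron-poor aryl ring would lower the carbonyl orbital that accepts electrons from the diene. The forecaster judged that a carbonyl would still be a poor partner for a simple diene. The forecaster expected the chlorine on C6 to push the barrier up. The forecaster expected energy to be released on trading a carbon-carbon pi bond and a carbon-oxygen pi bond for two new sigma bonds. The forecaster reasoned that the strong carbonyl pi bond and the lost conjugation of the aldehyde would make that release smaller than for an all-carbon partner.

For numbers on this climb, unless something else is named, an energy here is an electronic energy at ωB97M-V/def2-TZVP on geometries from B3LYP-D3(BJ)/def2-SVP in the gas phase and a barrier is counted from the separated molecules. This step's numbers are for its exo transition state, which lies above the endo one. The calculation arrives at a barrier of 24.3 kcal/mol at ωB97M-V/def2-TZVP//B3LYP-D3(BJ)/def2-SVP in the gas phase, in electronic energy, above the separated molecules. The blind forecast of 26.0 kcal/mol for the barrier in electronic energy above the separated molecules at ωB97M-V/def2-TZVP//B3LYP-D3(BJ)/def2-SVP in the gas phase came out 1.7 kcal/mol too high, which counts as a hit.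

The first correction is zero-point energy, which brings a barrier of 26.1 kcal/mol at ωB97M-V/def2-TZVP//B3LYP-D3(BJ)/def2-SVP in the gas phase, in electronic energy with zero-point energy, above the separated molecules. Enthalpy comes next, with a barrier of 25.1 kcal/mol at ωB97M-V/def2-TZVP//B3LYP-D3(BJ)/def2-SVP in the gas phase, in enthalpy, above the separated molecules. Free energy then gives a barrier of 39.7 kcal/mol at ωB97M-V/def2-TZVP//B3LYP-D3(BJ)/def2-SVP in the gas phase, in free energy (harmonic, 1 atm), above the separated molecules.

The treatment of low modes after Grimme places the entropy of each vibration between that of a harmonic oscillator and that of a free rotor, closer to the rotor the softer the vibration, and it leaves zero-point energy and enthalpy harmonic. With that treatment the step shows a barrier of 40.6 kcal/mol at ωB97M-V/def2-TZVP//B3LYP-D3(BJ)/def2-SVP in the gas phase, in free energy (low modes after Grimme, 1 atm), above the separated molecules. At the other standard state the step shows a barrier of 37.8 kcal/mol at ωB97M-V/def2-TZVP//B3LYP-D3(BJ)/def2-SVP in the gas phase, in free energy (harmonic, 1 M), above the separated molecules and a barrier of 38.7 kcal/mol at ωB97M-V/def2-TZVP//B3LYP-D3(BJ)/def2-SVP in the gas phase, in free energy (low modes after Grimme, 1 M), above the separated molecules.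

Next comes the choice of method. On the geometries optimised at B3LYP-D3(BJ)/def2-SVP, the saddle point's and those of the minima on both sides, the barrier in electronic energy above the separated molecules in the gas phase comes to 19.4 kcal/mol at B3LYP-D3(BJ)/def2-SVP, 24.3 kcal/mol at M06-2X/def2-TZVP, 23.3 kcal/mol at ωB97X-D/def2-SVP and 24.3 kcal/mol at ωB97M-V/def2-TZVP. Seen as shifts, in electronic energy in the gas phase, the change from B3LYP-D3(BJ)/def2-SVP to M06-2X/def2-TZVP//B3LYP-D3(BJ)/def2-SVP raises the barrier, counted from the separated molecules, by 4.9 kcal/mol. Likewise, in electronic energy in the gas phase, the change from B3LYP-D3(BJ)/def2-SVP to ωB97X-D/def2-SVP//B3LYP-D3(BJ)/def2-SVP raises the barrier, counted from the separated molecules, by 3.9 kcal/mol.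

The solvent comes last. At B3LYP-D3(BJ)/def2-SVP, in electronic energy, a conductor-like polarizable continuum model of acetonitrile in place of the gas phase moves the barrier, counted from the separated molecules, by 1.0 kcal/mol: the two values count as about the same, and at B3LYP-D3(BJ)/def2-SVP, in electronic energy, the SMD (solvation model based on density) continuum model of acetonitrile in place of the gas phase moves the barrier, counted from the separated molecules, by 0.5 kcal/mol: the two values count as about the same. At B3LYP-D3(BJ)/def2-SVP, in electronic energy, a conductor-like polarizable continuum model of toluene in place of the gas phase moves the barrier, counted from the separated molecules, by 0.6 kcal/mol: the two values count as about the same, and at B3LYP-D3(BJ)/def2-SVP, in electronic energy, the SMD (solvation model based on density) continuum model of toluene in place of the gas phase moves the barrier, counted from the separated molecules, by 0.7 kcal/mol: the two values count as about the same.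

Now for where the step leads. The ring closure ends with a -24.5 kcal/mol reaction energy at B3LYP-D3(BJ)/def2-SVP in the gas phase, in electronic energy, between the minima at the two ends of the path. The same path shows a -27.6 kcal/mol reaction energy at ωB97M-V/def2-TZVP//B3LYP-D3(BJ)/def2-SVP in the gas phase, in electronic energy, between the minima at the two ends of the path. The step also shows a -31.2 kcal/mol reaction energy at ωB97M-V/def2-TZVP//B3LYP-D3(BJ)/def2-SVP in the gas phase, in electronic energy, between the separate, relaxed molecules of the two sides. The blind forecast of -15.0 kcal/mol for the reaction energy in electronic energy between the separate, relaxed molecules of the two sides at ωB97M-V/def2-TZVP//B3LYP-D3(BJ)/def2-SVP in the gas phase came out 16.2 kcal/mol too high.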